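`CS(=O)(=O)[C:1]([CH:7]=[CH2:2])=[CH2:8].O=C/[CH:5]=[CH:3]/Cl`

Let us keep one position on the board, the group on C1, and try seven groups there: methylsulfonyl, trifluoromethyl, methoxy, acetoxy, cyclopropyl, methyl and ethyl. Everything else stays the same. The partner in all seven is `O=C/C=C/Cl`, and for the methylsulfonyl member we write the reaction as `CS(=O)(=O)[C:1]([CH:7]=[CH2:2])=[CH2:8].O=C/[CH:5]=[CH:3]/Cl>>CS(=O)(=O)[C:1]1=[CH:7][CH2:2][C@H:3](Cl)[C@@H:5](C=O)[CH2:8]1`.

We draw the step once, and the labels serve for every member. C2-C3 and C8-C5 are the two bonds that form, and the reacting atoms make a ring of six atoms at the transition state. C7-C1 rises to a double bond, while C2-C7, C1-C8 and C3-C5 each drop to a single bond. No bond breaks.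

Where does the change sit? C1 is bonded to C8, one of the two carbons of the diene that take a new bond, and it lies two bonds from C2, the other one. We can sort the seven by the atom that joins the group to C1. In `C=CC(=C)S(C)(=O)=O` that atom is sulfur. In `C=CC(=C)OC` and `C=CC(=C)OC(C)=O` it is oxygen. In the trifluoromethyl, cyclopropyl, methyl and ethyl members it is carbon, and in the cyclopropyl member that carbon belongs to a three-membered ring.

So the questions on the board are these. How high is the barrier for each group? What changes from member to member along with it?

For the energies, energies are given in electronic energy at ωB97M-V/def2-TZVP//B3LYP-D3(BJ)/def2-SVP in the gas phase, unless something else is named, and a barrier is counted from the separated molecules. We set the sulfur-bound group beside the trifluoromethyl group: the barrier in electronic energy above the separated molecules at ωB97M-V/def2-TZVP//B3LYP-D3(BJ)/def2-SVP in the gas phase for the methylsulfonyl member, 15.4 kcal/mol, is lower than that for the trifluoromethyl member, 16.7 kcal/mol. Now the oxygen-bound pair: the barrier in electronic energy above the separated molecules at ωB97M-V/def2-TZVP//B3LYP-D3(BJ)/def2-SVP in the gas phase for the methoxy member, 19.7 kcal/mol, is higher than that for the acetoxy member, 16.1 kcal/mol. The cyclopropyl and methyl groups come next: the barrier in electronic energy above the separated molecules at ωB97M-V/def2-TZVP//B3LYP-D3(BJ)/def2-SVP in the gas phase for the cyclopropyl member, 16.4 kcal/mol, and that for the methyl member, 17.2 kcal/mol, are about the same. The remaining group on the board carries a barrier of 16.6 kcal/mol in electronic energy above the separated molecules at ωB97M-V/def2-TZVP//B3LYP-D3(BJ)/def2-SVP in the gas phase for the ethyl member. Across the seven members the calculation finds a range of 4.3 kcal/mol between the lowest and the highest value of the barrier in electronic energy above the separated molecules at ωB97M-V/def2-TZVP//B3LYP-D3(BJ)/def2-SVP in the gas phase in the series.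

Now we turn to the transition states themselves. For what comes next, the charges are IAO charges and the bond orders are of Wiberg's kind, in the IAO basis, at B3LYP-D3(BJ)/def2-SVP. Where on the path do these saddle points stand? The transition state is early in all seven members. How much of the bond making is done at that point? The two forming bonds have made 37% of their change in bond order on average at the transition state of the methoxy member, and the two forming bonds have made 34% of their change in bond order on average at the transition state of the methylsulfonyl member. Which of the two new bonds has come further in the oxygen-bound pair? At the transition state of the methoxy member, C8-C5 is less advanced than C2-C3, and at the transition state of the acetoxy member, C2-C3 is further along than C8-C5.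

C8 stands right beside the position that varies, so we ask next what charge it carries. The oxygen-bound pair shows -0.33 e on C8 at the transition state of the methoxy member and -0.29 e on C8 at the transition state of the acetoxy member. Two further groups give -0.24 e on C8 at the transition state of the methylsulfonyl member and -0.24 e on C8 at the transition state of the trifluoromethyl member. Among the other carbon-bound groups we read -0.26 e on C8 at the transition state of the cyclopropyl member, -0.26 e on C8 at the transition state of the methyl member and -0.26 e on C8 at the transition state of the ethyl member.

Now the reaction energies of the seven members. In rising order of the reaction energy in electronic energy between the separate, relaxed molecules of the two sides at ωB97M-V/def2-TZVP//B3LYP-D3(BJ)/def2-SVP in the gas phase: the methylsulfonyl member, -51.5 kcal/mol, and the acetoxy member, -50.6 kcal/mol, and the trifluoromethyl member, -50.5 kcal/mol, about the same; the cyclopropyl member, -48.5 kcal/mol, and the ethyl member, -48.2 kcal/mol, and the methyl member, -47.9 kcal/mol, and the methoxy member, -47.7 kcal/mol, about the same. Does the reaction energy go along with the barrier here?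

Among the seven members, in every pair that differs in both, the lower barrier in electronic energy above the separated molecules at ωB97M-V/def2-TZVP//B3LYP-D3(BJ)/def2-SVP in the gas phase goes with the lower reaction energy between the separate, relaxed molecules of the two sides; in four further pairs the barrier differs though the reaction energy does not.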